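`CC[CH2:5][S:4][S@@:8](C)=[O:9]`

The ring of atoms in which the bonds change has five members: H5, C5, S4, S8 and O9. All but H5, a hydrogen that starts on C5, carry their labels in the reaction as drawn: `CC[CH2:5][S:4][S@@:8](C)=[O:9]>>CC[CH:5]=[S:4].C[S:8][OH:9]`.

As drawn, from left to right, this step is a syn elimination of a thiosulfinate over five centres, giving a thiocarbonyl compound and a sulfenic acid.

Which molecules stand on the two sides? The left side holds one molecule, the thiosulfinate `CC[CH2:5][S:4][S@@:8](C)=[O:9]`. The right side holds two, the thiocarbonyl compound `CC[CH:5]=[S:4]` and the sulfenic acid `C[S:8][OH:9]`. The thiocarbonyl compound contains C5 and S4; the sulfenic acid contains S8, O9 and H5.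

Which bonds are new on the product side, and which are gone? H5-O9 forms. H5-C5 breaks, and S4-S8 breaks, which parts the one molecule into two. C5-S4 rises to a double bond, and S8-O9 drops to a single bond.

What else sits at the reacting atoms? An ethyl group stands on C5, and a methyl group stands on S8. S8 is a stereocentre in the thiosulfinate as drawn; in the sulfenic acid it is none.

A reaction energy here is the product side's energy less the reactant side's, taken between the separate, relaxed molecules of the two sides; throughout this class one molecule becomes two; energies, geometries and harmonic frequencies alike come from B3LYP-D3(BJ)/def2-SVP, gas phase; free energies are for ideal gases at 298.15 K, each species at 1 atm.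

For this step the calculation gives a reaction energy of 16.5 kcal/mol in electronic energy and of 2.0 kcal/mol in free energy: its correction is -14.5 kcal/mol.

One molecule ends as two, so vibration has turned into free motion: the entropy term alone comes to -12.7 kcal/mol; zero-point energy and thermal enthalpy make up the other -1.8 kcal/mol of the correction.

Taking every class together, over 8,144 computed steps in which one molecule becomes two, none larger than 24 non-hydrogen atoms, the correction has a median of -15.1 kcal/mol, and four in five lie between -17.1 kcal/mol and -13.3 kcal/mol; without a class to go by, the estimate is the electronic reaction energy less 15.1 kcal/mol, give or take 2.0 kcal/mol. That margin comes from the steps counted, most of which lose a small molecule, and does not hold for every class: many steps that split a molecule take off about 18 kcal/mol.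

Counting this class alone, 83 steps give a median correction of -14.2 kcal/mol, four in five between -15.4 kcal/mol and -13.5 kcal/mol; this step's own correction lies inside that range.

Knowing the class sharpens the estimate: take 14.2 kcal/mol off the electronic reaction energy of a further step to reach the one in free energy, margin 1.2 kcal/mol, that range's farthest reach from its median; neither margin says how accurate a reaction energy is at this level: each measures the spread of the correction.

The coarser rule, worked on this step, gives 1.4 kcal/mol where the calculation has 2.0 kcal/mol: 0.6 kcal/mol apart, inside the coarser rule's margin of 2.0 kcal/mol.

With the class known, 16.5 kcal/mol less 14.2 kcal/mol comes to 2.3 kcal/mol, which leaves 0.3 kcal/mol to the computed 2.0 kcal/mol, inside the class's margin of 1.2 kcal/mol; the nearer estimate is the class's.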